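Let us start with what the forecaster could see: the structures, the bonds that change, the level and the medium, and no number from the calculation. We put the step on the board: `c1ccc(-c2cc[n:5][c:6]([N:8]=[N+:7]=[N-:4])c2)cc1>>c1ccc(-c2cc[n:5]3[n:4][n:7][n:8][c:6]3c2)cc1`. The step drawn here, read from left to right, is an azide-tetrazole ring closure. On the left we read a pyridine ring with a phenyl group on one carbon. C6 is bonded to the ring nitrogen N5 and carries the azide chain N8, N7, N4, with N4 as its terminal nitrogen. On the right N5-N4 forms. The molecule on the right has a five-membered ring fused to the six-membered ring.

The forecaster pictured N5 using its lone pair to attack N4. It reasoned that the cost would come from bending the azide unit and from disturbing the pi systems of the azide and the pyridine ring. The forecaster assumed that the phenyl group would barely touch the barrier. The forecaster argued that the positive central nitrogen would make N4 a moderately good electrophile. The forecaster inferred that this would keep the barrier well below that of a typical thermal ring closure of a neutral diene, and it concluded with a single value for the height. The forecaster assumed a roughly thermoneutral step, and it concluded that the transition state should be central. The forecaster expected N5-N4 at that point to be stretched well beyond its final length and to stay much shorter than the nonbonded separation in the reactant.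

We turn now to the calculation and walk along the path. The path has a single stage. The saddle point carries a single imaginary frequency of 273i cm-1. The optimised structure has N5-N4 measuring 1.98 Å at the transition state. On this distance, the forecast of 1.95 Å for N5-N4 is 0.03 Å shorter than the calculated value and counts as a hit. Beside it we set N5-N4 measuring 1.35 Å at the product end of the path.

Bond orders and charges come next: charges are IAO charges and bond orders are Wiberg bond orders in the IAO basis, at B3LYP-D3(BJ)/def2-SVP. Across the changing bonds we read N5-N4 with a bond order of 0.45 at the transition state, C6-N8 with a bond order of 1.18 and N7-N4 with a bond order of 2.09. N5-N4 has made 37% of its change in bond order. As for the position of the saddle point along the path, the blind forecast that the transition state would be central does not hold: this is an early transition state.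

We can also follow the two atoms of the new bond. For the ring nitrogen we read -0.32 e on N5 at the reactant end of the path, then -0.19 e on N5 at the transition state. For the terminal nitrogen of the azide we read -0.13 e on N4 at the reactant end of the path, then -0.07 e on N4 at the transition state.

Now to the energies, where the level is ωB97M-V/def2-TZVP//B3LYP-D3(BJ)/def2-SVP in the gas phase and the energies are given in electronic energy with zero-point energy, unless something else is named; a barrier is counted from the minimum at the reactant end of the path. Across the step we have a reaction energy in electronic energy with zero-point energy between the minima at the two ends of the path at ωB97M-V/def2-TZVP//B3LYP-D3(BJ)/def2-SVP in the gas phase that comes to -3.3 kcal/mol. At this level and between these minima, the step lies on the downhill side of the forecaster's roughly thermoneutral guess. Two continuum media come next. Going from the gas phase to the SMD (solvation model based on density) continuum model of acetonitrile at B3LYP-D3(BJ)/def2-SVP, in electronic energy, lowers the barrier, counted from the reactant at its lowest located minimum, by 2.2 kcal/mol. Going from the gas phase to the SMD (solvation model based on density) continuum model of toluene at B3LYP-D3(BJ)/def2-SVP, in electronic energy, lowers the barrier, counted from the reactant at its lowest located minimum, by 1.4 kcal/mol. The height itself is what remains on the board. Keeping the structures of the saddle point and of the minima on both sides as B3LYP-D3(BJ)/def2-SVP gave them, the barrier in electronic energy with zero-point energy above the minimum at the reactant end of the path in the gas phase is 20.0 kcal/mol at B3LYP-D3(BJ)/def2-SVP, 20.2 kcal/mol at PBE0-D3(BJ)/def2-SVP, 21.4 kcal/mol at ωB97X-D/def2-SVP, 21.3 kcal/mol at ωB97X-D/def2-TZVP and 19.5 kcal/mol at ωB97M-V/def2-TZVP. The blind forecast of 24.0 kcal/mol for the barrier in electronic energy with zero-point energy above the minimum at the reactant end of the path at ωB97M-V/def2-TZVP//B3LYP-D3(BJ)/def2-SVP in the gas phase lies 4.5 kcal/mol over the calculated value.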